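In `O=[N+]([O-])c1cccc([C:9]2=[CH:2][CH2:6][S:4][CH:5]=[CH:8]2)c1>>O=[N+]([O-])c1cccc(/[C:9]([CH:2]=[CH2:6])=[CH:8]/[CH:5]=[S:4])c1` no bond has to be made, and one has to be broken: S4-C6. The step drawn here, read from left to right, is a six-electron ring opening of a 2H-thiopyran, in which the bond from sulfur to the saturated ring carbon breaks, to an open-chain thiocarbonyl compound with a cis middle double bond.

The reactant `O=[N+]([O-])c1cccc([C:9]2=[CH:2][CH2:6][S:4][CH:5]=[CH:8]2)c1` has a six-membered ring that runs from C9 through C2, C6, S4, C5 and C8 back to C9. Sulfur is the one ring atom other than carbon, and S4 is held by single bonds to C5 and to C6. Two carbon-carbon double bonds lie in the ring, C9-C2 and C8-C5, linked by the single bond C9-C8. C6 is a methylene group with two hydrogens, while C2, C5 and C8 each bear one hydrogen. C9 bears the one substituent of the ring, a phenyl ring with a nitro group in the meta position to the link.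

When S4-C6 breaks, the ring opens and each of the remaining bonds of the chain changes its drawn order. S4-C5 rises to a double bond, as do C6-C2 and C9-C8, while C2-C9 and C8-C5 each drop to a single bond. In the product `[CH2:6]=[CH:2]/[C:9](=[CH:8]\[CH:5]=[S:4])c1cccc([N+](=O)[O-])c1`, S4 is a terminal sulfur bound to C5 alone, C5 keeps its hydrogen at the thiocarbonyl carbon, C6 is a methylene end on a vinyl group, and C9 bears that vinyl group, the aryl group and a double bond to C8.

Geometries from B3LYP-D3(BJ)/def2-SVP; on them electronic energies in the gas phase, barriers from the reactant at its lowest located minimum. This step's barrier reads 23.3 kcal/mol at B3LYP-D3(BJ)/def2-SVP and 23.8 kcal/mol at B3LYP-D3(BJ)/def2-TZVP, a move by +0.5 kcal/mol. Of its class 290 steps are computed alike: for them that move has a median of +0.3 kcal/mol, and eight of ten lie between +0.1 kcal/mol and +0.7 kcal/mol: this step lies inside that span. In the median the class hardly moves, by +0.3 kcal/mol: what matters is the allowance; for a next step computed alike expect the barrier at B3LYP-D3(BJ)/def2-TZVP within 0.4 kcal/mol of its barrier at B3LYP-D3(BJ)/def2-SVP plus the class's median: of the steps counted, eight of ten or more bear that out. This step's own barriers, 23.3 kcal/mol at B3LYP-D3(BJ)/def2-SVP and 23.8 kcal/mol at B3LYP-D3(BJ)/def2-TZVP, differ by 0.5 kcal/mol; the sum with the median, 23.6 kcal/mol, is 0.2 kcal/mol off, within the allowance. The 290 steps counted include this step. This step's barrier is better taken from ωB97M-V/def2-TZVP, which on the same geometries gives 31.2 kcal/mol.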